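`C/[C:4](=[CH:5]/[C:9](C(F)(F)F)=[O:8])[O:3][C:1](=O)c1ccncc1`

Start with what hangs on the chain. C4 carries a methyl group and the enol oxygen O3, and O3 is tied to the acyl carbon C1, which bears a pyridine ring. C5 carries one hydrogen and links C4 to C9. C9 carries a trifluoromethyl group and the ketone oxygen O8. So the acyl group starts on the oxygen at the methyl end of the chain, and the free ketone oxygen sits at the trifluoromethyl end.

The step as drawn is `C/[C:4](=[CH:5]/[C:9](C(F)(F)F)=[O:8])[O:3][C:1](=O)c1ccncc1>>C[C:4](/[CH:5]=[C:9](/C(F)(F)F)[O:8][C:1](=O)c1ccncc1)=[O:3]`. The step drawn here, read from left to right, is a 1,5-shift of an acyl group between the two oxygens of an enol ester of a 1,3-dicarbonyl compound.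

O8-C1 forms and O3-C1 breaks, so the acyl group ends up on O8 at the other end of the chain. C4-O3 rises to a double bond, O8-C9 drops to a single bond, C9-C5 rises to a double bond and C5-C4 drops to a single bond. The pyridine ring and the methyl and trifluoromethyl groups are drawn alike on both sides.

The forecaster reasoned that the trifluoromethyl group would make O8 a weak nucleophile and would push the barrier up. The forecaster inferred a height for the barrier from that weak nucleophile. It reasoned that O8 would attack C1 before O3 let go. The forecaster argued that addition to the carbonyl at C1 would build a tetrahedral carbon that would expel O3 only afterwards. It expected O8-C1 to change before O3-C1 and expected the path to run in two stages. The forecaster pictured a nearly symmetric acyl shuttle. It concluded that the transition state should be central.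

Now to the numbers. For what comes, energies are given in electronic energy at B3LYP-D3(BJ)/def2-SVP in the gas phase, unless something else is named, and a barrier is counted from the minimum at the reactant end of the path. Bond orders are Wiberg bond orders in the IAO basis. Keep an eye on C1 and its two oxygens, O8 and O3: 51% into the stretch of the path in which the bonds change, the electronic energy at B3LYP-D3(BJ)/def2-SVP in the gas phase stands at 15.2 kcal/mol above the minimum at the reactant end of the path; O8-C1 is 1.78 Å long (bond order 0.43), O3-C1 is 1.76 Å long (0.47).

Where does the transition state lie? The transition state lies at 52% of the stretch of the path in which the bonds change. The blind forecast that the transition state would be central holds: judged by how far the bond changes have come, the transition state is central.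

How high is it? The climb comes out as a barrier of 15.3 kcal/mol in electronic energy above the minimum at the reactant end of the path at B3LYP-D3(BJ)/def2-SVP in the gas phase. Beside it stands a barrier of 17.2 kcal/mol in electronic energy above the minimum at the reactant end of the path at ωB97M-V/def2-TZVP//B3LYP-D3(BJ)/def2-SVP in the gas phase. On the height, the blind forecast of 23.0 kcal/mol for the barrier in electronic energy above the minimum at the reactant end of the path at B3LYP-D3(BJ)/def2-SVP in the gas phase lies 7.7 kcal/mol over the calculated value.

And in what order do O8-C1 and O3-C1 change? The blind forecast that O8-C1 would change before O3-C1 along the path stays open: the calculation does not settle it. On the shape of the path, the forecast that the path would run in two stages does not hold: the path has a single stage.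

Then the same two bonds, O8-C1 and O3-C1: 97% into the stretch of the path in which the bonds change, the electronic energy at B3LYP-D3(BJ)/def2-SVP in the gas phase stands at 3.9 kcal/mol above the minimum at the reactant end of the path; O8-C1 is 1.42 Å long (bond order 0.89), O3-C1 is 2.37 Å long (0.06). The point at 97% of that stretch is not the path's end: its energy stands 3.8 kcal/mol above the minimum at the product end of the path. The step has a reaction energy in electronic energy between the minima at the two ends of the path at B3LYP-D3(BJ)/def2-SVP in the gas phase that comes to 0.1 kcal/mol.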